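`C=C/[CH:3]=[CH:2]\[CH:7]=[CH:5]/[CH2:4]c1ccco1`

Here H4-C3 has to form and H4-C4 has to break, and you read both off this reaction: `C=C/[CH:3]=[CH:2]\[CH:7]=[CH:5]/[CH2:4]c1ccco1>>C=C[CH2:3]/[CH:2]=[CH:7]\[CH:5]=[CH:4]\c1ccco1`. The step drawn here, read from left to right, is a [1,5]-sigmatropic hydrogen shift.

What is the molecule on the left? It is an open chain of seven carbons holding three double bonds, each separated from the next by one single bond, with a furan ring on one end. C4 is the methylene carbon attached to that ring, at the ring carbon beside the oxygen. It bears two hydrogens, and one of them is H4. From C4 the chain runs through C5, C7 and C2 to C3, and C3 carries a vinyl group. C5, C7, C2 and C3 each bear one hydrogen.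

Where are the double bonds? C5-C7 and C2-C3 are double as drawn, both cis, and the single bond C7-C2 lies between them. The vinyl group holds the third double bond.

What has to change? H4 passes from C4 to C3, the two ends of the reacting stretch: H4-C4 breaks and H4-C3 forms. Along the carbons between them, C5-C7 drops to a single bond, C2-C3 drops to a single bond, C4-C5 rises to a double bond, and C7-C2 rises to a double bond.

What is new on the right? C3 is now a methylene carbon holding the former H4 and the vinyl group. C4 bears one hydrogen and the furan ring. The new double bonds are C4-C5, trans as drawn, and C7-C2, cis as drawn.

Both barriers are electronic energies in the gas phase, counted from the reactant at its lowest located minimum, on geometries from B3LYP-D3(BJ)/def2-SVP. This step's barrier reads 39.2 kcal/mol at M06-2X/def2-TZVP and 39.1 kcal/mol at ωB97M-V/def2-TZVP, a move by -0.1 kcal/mol. That move has a median of +0.2 kcal/mol in its class (502 steps computed alike) and runs from -0.4 kcal/mol to +1.0 kcal/mol in eight of ten: this step lies inside that span. The class's median move, +0.2 kcal/mol, is small: what counts on a next step of this class computed alike is the allowance: the barrier at M06-2X/def2-TZVP with the median added came within 0.8 kcal/mol of the barrier at ωB97M-V/def2-TZVP in eight of ten or more of these steps. Tried on this step: 39.4 kcal/mol expected, 39.1 kcal/mol found at ωB97M-V/def2-TZVP: off by 0.3 kcal/mol, inside the allowance.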